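`C[C@@:4]1([C:2](=O)c2ccc(C(F)(F)F)cc2)[CH:6]=[CH:7][CH:1]=[CH:3]1`

Which groups sit at the reacting atoms? Ring carbon C4 of the five-membered ring carries a methyl group and the carbonyl carbon C2, and the aryl ring on that ketone bears a para trifluoromethyl group. C4 has two ring neighbours, C3 and C6, and each of them carries one hydrogen.

What happens to them? The reaction as drawn is `C[C@@:4]1([C:2](=O)c2ccc(C(F)(F)F)cc2)[CH:6]=[CH:7][CH:1]=[CH:3]1>>C[C:4]1=[CH:3][CH:1]=[CH:7][C@H:6]1[C:2](=O)c1ccc(C(F)(F)F)cc1`.

As drawn, from left to right, this step is a [1,5]-sigmatropic shift of an acyl group around a cyclopentadiene ring.

Which bonds change? C2-C4 breaks and C2-C6 forms. C4-C3 rises to a double bond, and so does C7-C1. C6-C7 drops to a single bond, and so does C1-C3. The methyl group stays on C4, which now belongs to a ring double bond.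

What should this shift cost? The forecaster reasoned that C2 would accept electron density from the ring in a bridged geometry. It reasoned that the carbonyl oxygen would donate a lone pair toward the ring. The forecaster expected the trifluoromethyl group to ease the migration, and it thought the methyl group on C4 would help the aroyl group leave.

Where should the step end? The forecaster argued that the reactant would keep the acyl group out of conjugation at its quaternary carbon. It reasoned that the product would gain from the aroyl group on a secondary carbon and from a more substituted diene. The forecaster concluded that the product would lie below the reactant.

How high is the barrier? Energies are given in electronic energy at ωB97M-V/def2-TZVP//B3LYP-D3(BJ)/def2-SVP in the gas phase, unless something else is named, and a barrier is counted from the minimum at the reactant end of the path. The calculation arrives at a 21.8 kcal/mol barrier in electronic energy above the minimum at the reactant end of the path at ωB97M-V/def2-TZVP//B3LYP-D3(BJ)/def2-SVP in the gas phase. The blind forecast of 17.0 kcal/mol for the barrier in electronic energy above the minimum at the reactant end of the path at ωB97M-V/def2-TZVP//B3LYP-D3(BJ)/def2-SVP in the gas phase was 4.8 kcal/mol too low.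

What does the level of theory do to that number? With the saddle point and the minima on both sides kept as optimised at B3LYP-D3(BJ)/def2-SVP, the barrier in electronic energy above the minimum at the reactant end of the path in the gas phase comes to 20.4 kcal/mol at B3LYP-D3(BJ)/def2-SVP, 20.7 kcal/mol at M06-2X/def2-TZVP, 21.0 kcal/mol at ωB97X-D/def2-TZVP and 21.8 kcal/mol at ωB97M-V/def2-TZVP. Taking the shifts one at a time, set against B3LYP-D3(BJ)/def2-SVP, M06-2X/def2-TZVP//B3LYP-D3(BJ)/def2-SVP moves the barrier, counted from the minimum at the reactant end of the path, by 0.3 kcal/mol, which counts as about the same, both in electronic energy in the gas phase. For the next level, set against B3LYP-D3(BJ)/def2-SVP, ωB97X-D/def2-TZVP//B3LYP-D3(BJ)/def2-SVP moves the barrier, counted from the minimum at the reactant end of the path, by 0.6 kcal/mol, which counts as about the same, both in electronic energy in the gas phase.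

What does a continuum medium do to the barrier? To begin with, going from the gas phase to a conductor-like polarizable continuum model of toluene at B3LYP-D3(BJ)/def2-SVP, in electronic energy, moves the barrier, counted from the minimum at the reactant end of the path, by 0.3 kcal/mol, which counts as about the same. Next, going from the gas phase to the SMD (solvation model based on density) continuum model of toluene at B3LYP-D3(BJ)/def2-SVP, in electronic energy, moves the barrier, counted from the minimum at the reactant end of the path, by 0.4 kcal/mol, which counts as about the same. Turning to the other solvent, going from the gas phase to a conductor-like polarizable continuum model of acetonitrile at B3LYP-D3(BJ)/def2-SVP, in electronic energy, moves the barrier, counted from the minimum at the reactant end of the path, by 0.6 kcal/mol, which counts as about the same. Finally, going from the gas phase to the SMD (solvation model based on density) continuum model of acetonitrile at B3LYP-D3(BJ)/def2-SVP, in electronic energy, moves the barrier, counted from the minimum at the reactant end of the path, by 0.9 kcal/mol, which counts as about the same.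

Where does the step lead? The path closes with a reaction energy in electronic energy between the minima at the two ends of the path at B3LYP-D3(BJ)/def2-SVP in the gas phase that comes to -4.9 kcal/mol. The calculation also has a reaction energy in electronic energy between the minima at the two ends of the path at ωB97M-V/def2-TZVP//B3LYP-D3(BJ)/def2-SVP in the gas phase that comes to -4.2 kcal/mol. The blind forecast of -3.0 kcal/mol for the reaction energy in electronic energy between the minima at the two ends of the path at ωB97M-V/def2-TZVP//B3LYP-D3(BJ)/def2-SVP in the gas phase was 1.2 kcal/mol too high, which counts as a hit.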